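Let us put the two partners on the board and read them slowly. Take `C[N+:1](=[CH2:4])[N-:5]C(=O)C(F)(F)F`. N1 carries a methyl group and a formal positive charge, and it is double-bonded to C4, a methylene end. Next to N1 sits N5, with a formal negative charge, and N5 carries a carbonyl group whose carbon holds a trifluoromethyl group. Now take `CC(=O)O[CH:7]=[CH2:2]`. A double bond joins C2 and C7; C7 carries the acetoxy group through its oxygen, and C2 is a plain methylene end. The structure we have to reach is `CC(=O)O[C@@H:7]1[N:5](C(=O)C(F)(F)F)[N:1](C)[CH2:4][CH2:2]1`.

As drawn, from left to right, this step is a 1,3-dipolar cycloaddition of an azomethine imine to an alkene.

Reading the two sides against each other, we see that two bonds form: C4-C2 and N5-C7. Walking round the ring of the product, we meet C7, N5, N1, C4 and C2, and then we are back at C7. The product is drawn with a five-membered ring. On the way, C4-N1 drops to a single bond, and C2-C7 drops to a single bond. The path we follow here has an exo transition state, with the acetoxy group as the reference group.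

Before we walk along this path from the reactant end, we fix our terms on the board. Energies are given in electronic energy at B3LYP-D3(BJ)/def2-SVP in the gas phase and a barrier is counted from the complex of the two partners, unless something else is named. The bond orders are of Wiberg's kind, in the IAO basis and the charges are IAO charges.

Our eyes go to two pairs of atoms, C4 with C2 and N5 with C7. At 3% of the stretch of the path in which the bonds change, the electronic energy at B3LYP-D3(BJ)/def2-SVP in the gas phase is 2.8 kcal/mol above the complex of the two partners, with C4-C2 at 2.69 Å (bond order 0.08), N5-C7 at 2.59 Å (0.07).

Where does the transition state lie? The transition state is reached at 36% of the stretch of the path in which the bonds change. At that saddle point the calculation finds a barrier that comes to 7.6 kcal/mol in electronic energy above the complex of the two partners at B3LYP-D3(BJ)/def2-SVP in the gas phase. Beside it stands a barrier that comes to 11.6 kcal/mol in electronic energy above the complex of the two partners at ωB97M-V/def2-TZVP//B3LYP-D3(BJ)/def2-SVP in the gas phase.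

And how far have the two new bonds come at that saddle point? Early or late is judged here by the bond orders: on average the two forming bonds have come 30% of their way at the transition state (early under 40%, late over 60%), which makes it early; the place on the way, in per cent of the stretch, is a second measure.

Now we take the two new bonds one at a time. Do C4-C2 and N5-C7 change together, or one after the other? Along the path C4-C2 changes before N5-C7. C4-C2 has made half of its change by 42% of the stretch of the path in which the bonds change, and N5-C7 has made half of its change by 63% of that stretch. Along the path the bonds change in one stage.

We go back to the board and look once more at C4 and C2, then at N5 and C7. At 48% of the stretch of the path in which the bonds change, the electronic energy at B3LYP-D3(BJ)/def2-SVP in the gas phase is 5.1 kcal/mol above the complex of the two partners, with C4-C2 at 1.93 Å (bond order 0.63), N5-C7 at 2.25 Å (0.34). At 48% of that stretch the path is not yet at its end: the energy there lies 41.0 kcal/mol above the minimum at the product end of the path. For the step as a whole the calculation gives a -35.9 kcal/mol reaction energy in electronic energy between the minima at the two ends of the path at B3LYP-D3(BJ)/def2-SVP in the gas phase.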